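`C/[CH:8]=[CH:9]/C(F)(F)F.FC(F)(F)[C:5](=[O:3])[O:2][OH:6]>>C[C@H:8]1[C@H:9](C(F)(F)F)[O:6]1.FC(F)(F)[C:5]([OH:3])=[O:2]`

`C/[CH:8]=[CH:9]/C(F)(F)F.C[C:5](=[O:3])[O:2][OH:6]>>C[C@@H:8]1[C@@H:9](C(F)(F)F)[O:6]1.C[C:5]([OH:3])=[O:2]`

As drawn, from left to right, either reaction is an epoxidation of an alkene by a peracid (the Prilezhaev reaction).

The single change between the two structures sits on the peracid: in the trifluoromethyl member the group on C5 is a trifluoromethyl group, and in the methyl member it is a methyl group. The oxidants are trifluoroperacetic acid and peracetic acid. In each of them C5 is double-bonded to O3 and single-bonded to O2, and O2 is bonded to O6, which bears H6. The alkene is the same molecule in both members, with a double bond C8-C9, a methyl group on C8 and a trifluoromethyl group on C9. That group on C9 stands in both members and is not the position that varies.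

In both reactions C8-O6 forms and C9-O6 forms, while C8-C9 drops to a single bond. O6-O2 breaks, O6-H6 breaks and H6-O3 forms. C5-O3 drops to a single bond, and O2-C5 rises to a double bond. The varied group is attached to C5, which stays joined to O2 and O3 and neither gains nor loses a neighbour. C5 stands next to O2, which loses O6, and next to O3, which takes up H6, so the varied group lies two bonds from each of these oxygens.

The products are an epoxide, a three-membered ring of two carbons and one oxygen bearing the methyl and trifluoromethyl groups, and a carboxylic acid: trifluoroacetic acid in the trifluoromethyl member, acetic acid in the methyl member. The drawn epoxides are mirror images, but each reaction gives both enantiomers.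

No structure is optimised anew for the other kind of energy: geometries and harmonic frequencies are those of B3LYP-D3(BJ)/def2-SVP; all barriers here come from one level, B3LYP-D3(BJ)/def2-SVP, in the gas phase; a barrier means, for both members, the height above the separated molecules; which barrier is the lower is said only for gaps over 1.0 kcal/mol; 298.15 K and 1 atm, ideal gas, are the conditions of the free energies; two freely moving molecules have become one body at the saddle point, which trades translation and rotation for vibration, and the free energy counts this trade where the electronic energy does not.

For the trifluoromethyl member the barrier in electronic energy is 10.6 kcal/mol, for the methyl member it is 15.7 kcal/mol; the gap is 5.1 kcal/mol, and the lower barrier is the trifluoromethyl member's.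

The barriers in free energy are 21.7 kcal/mol for the trifluoromethyl member and 26.3 kcal/mol for the methyl member, a gap of 4.6 kcal/mol with the trifluoromethyl member as the lower.

The barriers move by +11.1 kcal/mol for the trifluoromethyl member and by +10.6 kcal/mol for the methyl member between electronic energy and free energy; taken as the methyl member's barrier less the trifluoromethyl member's, the gap is +5.1 kcal/mol in electronic energy and +4.6 kcal/mol in free energy, a move of 0.5 kcal/mol.

Taking the counted pairs of the class together, 551 pairs of 404 reactions, by size, the median move is 10.9 kcal/mol for a barrier and 0.3 kcal/mol for a gap, and eight gaps of ten move by 0.8 kcal/mol or less; counted over the 390 pairs whose gap is called in electronic energy: the same order in free energy in 361, the other order in none, too close to call in 29; this pair is one of those counted.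

Should a further pair of this class come up, the estimate of the gap in free energy is the gap in electronic energy, to within 0.8 kcal/mol in eight cases of ten; a barrier by itself moves by 10.9 kcal/mol in the median, at least twice as far as a gap (0.3 kcal/mol); the 0.8 kcal/mol comes from the spread of the gaps' moves and holds nothing of the error of the harmonic treatment.

The gap of this pair moves by 0.5 kcal/mol, which lies within the 0.8 kcal/mol of eight in ten; the order of the two holds, with the trifluoromethyl member the lower in electronic energy as in free energy.

How often such an estimate holds was counted on some computed cases of the class; for further cases it may hold less often.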